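`Fc1ccc([C@H:5]2[CH:9]=[CH:1][S:3]2)cc1`

What does one exchanged aryl group do to the ring opening of the two reactants compared here?

The single change is the group on C5: `Fc1ccc([C@H]2C=CS2)cc1` bears 4-fluorophenyl there, and `Clc1ccccc1[C@@H]1C=CS1` bears 2-chlorophenyl. The ring itself is alike in both reactants: four atoms, one sulfur and three carbons, with one carbon-carbon double bond. In the 4-fluorophenyl group the fluorine stands opposite the point of attachment; in the 2-chlorophenyl group the chlorine stands on the carbon next to that point. Both halogens sit on the aryl ring, away from the reacting atoms.

The step, drawn for the first member, is `Fc1ccc([C@H:5]2[CH:9]=[CH:1][S:3]2)cc1>>Fc1ccc(/[CH:5]=[CH:9]/[CH:1]=[S:3])cc1`. The second member has the same bond changes on the same labels and ends as `[S:3]=[CH:1]/[CH:9]=[CH:5]/c1ccccc1Cl`. S3-C5 breaks and the ring opens to a chain. C9-C5 rises to a double bond, S3-C1 rises to a double bond, and C1-C9 drops to a single bond. The varied group stands on C5, one end of the bond that breaks, and it stays on C5 in the open chain.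

Several questions are open. How high is the barrier in each member? What charge sits on the two ends of the breaking bond at the transition state? Where on the path does that transition state stand, and where does each step end?

The barriers come first. Energies are given in electronic energy at ωB97M-V/def2-TZVP//B3LYP-D3(BJ)/def2-SVP in the gas phase and a barrier is counted from the reactant at its lowest located minimum, unless something else is named. In the calculation, going from the 4-fluorophenyl member to the 2-chlorophenyl member raises the barrier in electronic energy above the reactant at its lowest located minimum at ωB97M-V/def2-TZVP//B3LYP-D3(BJ)/def2-SVP in the gas phase by 1.4 kcal/mol, from 21.6 kcal/mol to 23.0 kcal/mol.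

Now the transition state of each member, starting from the bond that the change touches. That bond is S3-C5, with the varied group on its carbon end. By bond order is meant the Wiberg bond order in the IAO basis, by charge the IAO charge, at B3LYP-D3(BJ)/def2-SVP. For the two ends of this bond, the two members are about the same in the charge on S3 and the charge on C5, all at the transition state.

How far along the path does each saddle point stand? The transition state is central in both members.

Where does each step end? Both products are open chains, with S3 doubly bonded to C1 and the aryl group on C5. For these two chains, the reaction energy in electronic energy between the reactant and the product, each at its lowest located minimum at ωB97M-V/def2-TZVP//B3LYP-D3(BJ)/def2-SVP in the gas phase for the 2-chlorophenyl member, -5.8 kcal/mol, is higher than that for the 4-fluorophenyl member, -7.1 kcal/mol.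

A second comparison of the two barriers remains: the barrier in electronic energy above the reactant at its lowest located minimum at B3LYP-D3(BJ)/def2-SVP in the gas phase for the 4-fluorophenyl member, 14.0 kcal/mol, is lower than that for the 2-chlorophenyl member, 15.2 kcal/mol.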